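Begin with the groups on the reacting atoms, from the reaction as drawn: `C[C@@:1]1(c2cccc(C#N)c2)[CH2:4][C:9](=O)[O:8]1>>C[C:1](c1cccc(C#N)c1)=[O:8].O=[C:9]=[CH2:4]`.

As drawn, from left to right, this step is a [2+2] cycloreversion of a beta-lactone to a ketene and a carbonyl compound.

What do you see in the reactant? You see one molecule, `C[C@@:1]1(c2cccc(C#N)c2)[CH2:4][C:9](=O)[O:8]1`, with a four-membered ring made of C1, C4, C9 and O8. Walk round that ring with me. C1 carries no hydrogen: it bears a methyl group and an aryl ring, and inside the four-membered ring it is bonded to C4 and to O8. That makes four different groups on C1, and it is the one stereocentre drawn in the molecule. What is the aryl ring? It is a benzene ring with a cyano group meta to the bond to C1. Next to C1 stands C4, a methylene carbon with two hydrogens, bonded to C1 and to C9. C9 is the carbonyl carbon: it has a double bond to an oxygen outside the ring, and its single bonds go to C4 and to O8. And O8? It is the ring oxygen, joined to C1 on one side and to C9 on the other, so the ring closes through an ester link.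

Which bonds change? Two bonds of the ring break, C4-C1 and O8-C9, and these two share no atom. C1-O8 rises to a double bond, and C4-C9 rises to a double bond. What comes out? Two molecules result: the ketone `C[C:1](=[O:8])c1cccc(C#N)c1`, in which C1 is a stereocentre no more, and the ketene `[CH2:4]=[C:9]=O`, in which C9 bears its oxygen and C4 its two hydrogens.

Counted from the reactant at its lowest located minimum; in this class one molecule passes through the saddle point; all at B3LYP-D3(BJ)/def2-SVP, geometries and harmonic frequencies too, as an ideal gas at 298.15 K and 1 atm.

Added here are the changes in zero-point energy and thermal enthalpy and the entropy term, which is minus the temperature times the change in entropy.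

In electronic energy 47.8 kcal/mol, in free energy 44.6 kcal/mol: this reaction's correction comes to -3.2 kcal/mol.

The entropy term alone comes to -0.7 kcal/mol: a single molecule keeps its translation and nearly all its rotation on the way to the saddle point.

166 reactions counted for the class: a median correction of -3.4 kcal/mol, four in five between -4.2 kcal/mol and -2.7 kcal/mol; here it lies inside that range.

What to try on a further reaction of the class: take off 3.4 kcal/mol, allow a margin of 0.8 kcal/mol; at least four cases in five stayed inside that.

For this reaction the median correction gives 44.4 kcal/mol, the computed barrier 44.6 kcal/mol: a gap of 0.2 kcal/mol, inside the margin.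

How often such an estimate holds was counted on some computed cases of the class; for further cases it may hold less often.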